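Bonds to track in `C(#N)CCOCCC#CC[N:4]1CCCC[C@@H]1c1cnccc1.C=C[CH2:9][Br:3]>>C=C[CH2:9][N@+:4]1(CC#CCCOCCC#N)CCCC[C@@H]1c1cccnc1.[Br-:3]`: N4-C9 forms and C9-Br3 breaks. In the substrate, N4 is the amine nitrogen, bonded to three carbons. The substrate's saturated ring is six-membered and carries a pyridine substituent. The chain on N4 holds an alkyne, an ether oxygen and a cyano group, and none of their bonds changes here. In the allyl bromide, C9 is the methylene carbon bearing Br3, next to the carbon-carbon double bond. In the products, N4 bears four carbons and a formal positive charge, and Br3 is a bromide anion.

What happens here is a halide displacement at carbon by a tertiary amine.

How high is the saddle point between these two sides? In which kind of energy, and counted from which zero? One number can't be called the barrier until both are answered. Convention for these notes: counting starts at the separated molecules, in gas-phase electronic energy, save where noted.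

The neural network potential OrbMol v2 supplied energies and geometries.

In the calculation, the saddle point has a barrier of 15.4 kcal/mol above the separate molecules, in electronic energy. The path began from one initial conformer.

Now the kind of energy. What happens when free energy replaces the bare electronic energy? One definition to keep handy: with low modes after Grimme, each vibration's entropy lies between that of a harmonic oscillator and that of a free rotor, the softer the vibration the closer to the rotor, while zero-point energy and enthalpy stay harmonic. The barrier counted from the isolated molecules climbs by 15.6 kcal/mol as free energy (Grimme's treatment of low modes, 1 atm and 298 K) is used instead of electronic energy. The same saddle point then stands at a barrier of 31.0 kcal/mol above the separate molecules, in free energy.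

Now the zero. With two partners there are two candidates: the separated molecules, or the two molecules held in contact as one unit. How far apart do those two zeros lie? Counting from the partners' complex instead of the separated molecules puts 8.5 kcal/mol on the electronic barrier. Back in electronic energy, the saddle point shows a barrier of 23.9 kcal/mol above the complex of both partners, in electronic energy. The free-energy figure beside it is a barrier of 26.2 kcal/mol above the two partners' complex, in free energy. The potential stands in for ωB97M-V with def2-TZVPD.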